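Which bonds have to be made and broken in `Clc1cccc(/[CH:5]=[CH:9]\[CH2:6][SiH3:2])c1>>Clc1cccc([C@@H:5]([SiH3:2])[CH:9]=[CH2:6])c1`? Si2-C5 forms, and Si2-C6 breaks. The silyl group is bonded to C6 on the left and to C5 on the right, and C5 carries the chlorophenyl ring on both sides. C9 stands between them: C6-C9 rises to a double bond, and C9-C5 drops to a single bond. The step drawn here, read from left to right, is a 1,3-silyl shift of an allylsilane.

You now have two questions. How high is the barrier for this step, and what happens to that height when you change the kind of energy, the level or the medium? Every height needs a convention: unless something else is named, an energy here is an electronic energy at ωB97M-V/def2-TZVP on geometries from B3LYP-D3(BJ)/def2-SVP in the gas phase, and a barrier is counted from the reactant at its lowest located minimum.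

How high, then? The calculation gives a 48.5 kcal/mol barrier in electronic energy above the reactant at its lowest located minimum at ωB97M-V/def2-TZVP//B3LYP-D3(BJ)/def2-SVP in the gas phase.

Now walk along the kinds of energy, one at a time. What does zero-point energy do? You get a 47.3 kcal/mol barrier in electronic energy with zero-point energy above the reactant at its lowest located minimum at ωB97M-V/def2-TZVP//B3LYP-D3(BJ)/def2-SVP in the gas phase. The enthalpy of activation is the enthalpy of the saddle point minus the enthalpy of the reactant, each taken at the chosen temperature. For this step you find a 46.9 kcal/mol barrier in enthalpy above the reactant at its lowest located minimum at ωB97M-V/def2-TZVP//B3LYP-D3(BJ)/def2-SVP in the gas phase. Next comes a 48.3 kcal/mol barrier in free energy (harmonic, 1 atm) above the reactant at its lowest located minimum at ωB97M-V/def2-TZVP//B3LYP-D3(BJ)/def2-SVP in the gas phase. What if the low modes are handled differently? The calculation then has a 48.0 kcal/mol barrier in free energy (low modes after Grimme, 1 atm) above the reactant at its lowest located minimum at ωB97M-V/def2-TZVP//B3LYP-D3(BJ)/def2-SVP in the gas phase. And the standard state? Change it and you read a 48.3 kcal/mol barrier in free energy (harmonic, 1 M) above the reactant at its lowest located minimum at ωB97M-V/def2-TZVP//B3LYP-D3(BJ)/def2-SVP in the gas phase, and beside it a 48.0 kcal/mol barrier in free energy (low modes after Grimme, 1 M) above the reactant at its lowest located minimum at ωB97M-V/def2-TZVP//B3LYP-D3(BJ)/def2-SVP in the gas phase.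

Now hold the geometries fixed and change the level: the barrier in electronic energy above the reactant at its lowest located minimum in the gas phase, always with the saddle point and the minima on both sides as optimised at B3LYP-D3(BJ)/def2-SVP, comes to 48.6 kcal/mol at B3LYP-D3(BJ)/def2-SVP, 48.7 kcal/mol at B3LYP-D3(BJ)/6-31G(d), 46.5 kcal/mol at PBE0-D3(BJ)/def2-SVP, 50.8 kcal/mol at ωB97X-D/6-311+G(d,p) and 48.5 kcal/mol at ωB97M-V/def2-TZVP. Against the geometry's own level, what is each shift? Begin with the pair that shares a functional: going from B3LYP-D3(BJ)/def2-SVP to B3LYP-D3(BJ)/6-31G(d)//B3LYP-D3(BJ)/def2-SVP, in electronic energy in the gas phase, moves the barrier, counted from the reactant at its lowest located minimum, by 0.1 kcal/mol, which counts as about the same. Two comparisons remain, and you read them side by side: going from B3LYP-D3(BJ)/def2-SVP to PBE0-D3(BJ)/def2-SVP//B3LYP-D3(BJ)/def2-SVP, in electronic energy in the gas phase, lowers the barrier, counted from the reactant at its lowest located minimum, by 2.1 kcal/mol, while going from B3LYP-D3(BJ)/def2-SVP to ωB97X-D/6-311+G(d,p)//B3LYP-D3(BJ)/def2-SVP, in electronic energy in the gas phase, raises the barrier, counted from the reactant at its lowest located minimum, by 2.2 kcal/mol.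

Last, put a continuum around the molecule. Start with one solvent and its two models: going from the gas phase to a conductor-like polarizable continuum model of toluene at B3LYP-D3(BJ)/def2-SVP, in electronic energy, moves the barrier, counted from the reactant at its lowest located minimum, by 0.6 kcal/mol, which counts as about the same, and going from the gas phase to the SMD (solvation model based on density) continuum model of toluene at B3LYP-D3(BJ)/def2-SVP, in electronic energy, moves the barrier, counted from the reactant at its lowest located minimum, by 0.1 kcal/mol, which counts as about the same. Then the other solvent: going from the gas phase to a conductor-like polarizable continuum model of acetonitrile at B3LYP-D3(BJ)/def2-SVP, in electronic energy, lowers the barrier, counted from the reactant at its lowest located minimum, by 1.1 kcal/mol, and going from the gas phase to the SMD (solvation model based on density) continuum model of acetonitrile at B3LYP-D3(BJ)/def2-SVP, in electronic energy, moves the barrier, counted from the reactant at its lowest located minimum, by 0.8 kcal/mol, which counts as about the same.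

Where does the step lead? The path shows a 4.1 kcal/mol reaction energy in electronic energy between the minima at the two ends of the path at B3LYP-D3(BJ)/def2-SVP in the gas phase. The step carries a 2.9 kcal/mol reaction energy in electronic energy between the minima at the two ends of the path at ωB97M-V/def2-TZVP//B3LYP-D3(BJ)/def2-SVP in the gas phase.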